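I follow the forecaster's first look at the structures: `CC(=O)[C:6]#[N+:5][N-:8]C.C/[CH:3]=[CH:2]/C=O>>CC(=O)[C:6]1=[N:5][N:8](C)[C@@H:2](C=O)[C@@H:3]1C`. The forecaster thought of a single ring closing across the carbon-carbon double bond. The step drawn here, read from left to right, is a 1,3-dipolar cycloaddition of a nitrile imine to an alkene. Partner A is `C[N-:8][N+:5]#[C:6]C(C)=O`, which bears N5, C6 and N8, and partner B is `C/[CH:3]=[CH:2]/C=O`, which bears C2 and C3.

I read the drawing slowly. N5 stands in the middle of partner A. C6 stands at one end and carries the acetyl group. N8 stands at the other end and carries a methyl group. Partner B is a short chain. C3 carries a methyl group, and C2 carries the aldehyde group. Two bonds form: C6-C3 and N8-C2. C3-C2 drops to a single bond. C6-N5 is drawn triple on the left and double on the right. The new ring holds C6, N5, N8, C2 and C3. That is five atoms. I commit to that reading and move to the reasoning from the structures.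

The forecaster reasoned that C6 should be the nucleophilic end of partner A. It argued that the carbon terminus would carry the larger coefficient in the highest occupied orbital. The forecaster reasoned that the aldehyde group should polarize partner B. It concluded that C3 should be the electrophilic site and that C2 should be no such site. The forecaster inferred that C6 should reach toward C3 first and that N8 should close on C2 later. It pictured the N8-C2 distance as still long at the transition state. The forecaster thought the acetyl group on C6 would lower the orbital energies of the dipole and slightly damp its nucleophilicity. It thought the methyl group on C3 would give some donation and weaken the electrophilicity of C3. The forecaster judged the pairing somewhat mismatched, and it argued that the mismatch should show in the barrier. The forecaster reasoned that both forming distances would still be long beside the bonds of the product. It pictured a ring still open and two partners close to their starting shapes, so it concluded that the transition state should lie early.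

I leave the forecast now and go to the geometry. The optimised structure has C6-C3 measuring 2.26 Å at the transition state. The forecast of 2.15 Å for C6-C3 was 0.11 Å too short, which counts as a hit. At the nitrogen terminus I find N8-C2 measuring 2.48 Å. The forecast of 2.55 Å for N8-C2 was 0.07 Å too long, which counts as a hit. I look across the path and see C6-C3 measuring 1.52 Å at the product end of the path and N8-C2 measuring 1.47 Å.

Now I want a scale for bonding. By bond order is meant the Wiberg bond order in the IAO basis, by charge the IAO charge, at B3LYP-D3(BJ)/def2-SVP. On that scale, the calculation shows a C6-C3 bond order of 0.28 at the transition state and an N8-C2 bond order of 0.16. Measured against the whole path, C6-C3 has made 28% of its change in bond order, and N8-C2 has made 16% of its change in bond order. The two forming bonds have made 22% of their change in bond order on average. In the same structure I read a C6-N5 bond order of 1.96, a C3-C2 bond order of 1.56 and an N8-N5 bond order of 1.54. Along the path N8-C2 lags behind C6-C3, and I note a synchronicity of 0.72 at the transition state. The path runs in one stage. As for the look of the saddle point, the blind forecast that the transition state would be early holds: this is an early transition state.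

Charge comes next. Partner A has given up 0.06 e of charge at the transition state, and partner B has taken up 0.06 e of charge at the transition state.

I move to the energies. The setting, unless another is named: electronic energy, ωB97M-V/def2-TZVP//B3LYP-D3(BJ)/def2-SVP, the gas phase, with a barrier measured from the complex of the two partners. Reaching the shape of the transition state has a price for each partner. Partner A demands 12.9 kcal/mol of electronic energy to distort partner A into its transition-state shape at B3LYP-D3(BJ)/def2-SVP in the gas phase. Partner B demands 4.2 kcal/mol of electronic energy to distort partner B into its transition-state shape at B3LYP-D3(BJ)/def2-SVP in the gas phase. Against those bills I set an electronic interaction energy of -18.2 kcal/mol between the two distorted partners at the transition state at B3LYP-D3(BJ)/def2-SVP in the gas phase. The whole step closes with a -60.4 kcal/mol reaction energy in electronic energy between the minima at the two ends of the path at ωB97M-V/def2-TZVP//B3LYP-D3(BJ)/def2-SVP in the gas phase. For the climb itself, the calculation gives a 10.4 kcal/mol barrier in electronic energy above the complex of the two partners at ωB97M-V/def2-TZVP//B3LYP-D3(BJ)/def2-SVP in the gas phase. The blind forecast of 14.0 kcal/mol for the barrier in electronic energy above the complex of the two partners at ωB97M-V/def2-TZVP//B3LYP-D3(BJ)/def2-SVP in the gas phase was 3.6 kcal/mol too high.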